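`C[N:9]=[N+:3]=[N-:1].CCC(=O)/[CH:7]=[CH:8]\C>>CCC(=O)[C@@H:7]1[N:1]=[N:3][N:9](C)[C@@H:8]1C`

`C[N:9]=[N+:3]=[N-:1].C/[CH:8]=[CH:7]\[N+](=O)[O-]>>C[N:9]1[N:3]=[N:1][C@H:7]([N+](=O)[O-])[C@@H:8]1C`

One class holds both reactions shown: taken from left to right as drawn, either one is a 1,3-dipolar cycloaddition of an azide to an alkene.

The propanoyl member and the nitro member share methyl azide on the left-hand side, with the chain N9, N3, N1 and the methyl group on N9. Beside it stands in each case an alkene with its double bond between C7 and C8 and a methyl group on C8. The right-hand side of each member is one molecule, a five-membered ring of C7, N1, N3, N9 and C8, in which three nitrogens in a row are closed by the two carbons. The ring holds two bonds that the left-hand side lacks: N9-C8 forms and N1-C7 forms. C8-C7 drops to a single bond, and N9-N3 drops to a single bond. The members differ in one group. In the propanoyl member C7 bears a propanoyl group, joined through its carbonyl carbon; in the nitro member C7 bears a nitro group, joined through its nitrogen. On each side that group stands directly on C7, an atom whose bonds change: on the left-hand side an alkene carbon, on the right-hand side the ring carbon bonded to N1 and C8.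

One definition serves both members: right-hand side less left-hand side, taken between the separate, relaxed molecules of the two sides; lower means more negative or less positive, and a lower member is named only where the two differ by more than 1.0 kcal/mol; the structures of reactants and products were optimised once, at B3LYP-D3(BJ)/def2-SVP, and both levels use them; only the level changes; the reaction energies stay electronic and in the gas phase. At B3LYP-D3(BJ)/def2-SVP the reaction energy of the propanoyl member is -26.3 kcal/mol and that of the nitro member -27.4 kcal/mol; the nitro member's reaction energy is the lower of the two, by 1.1 kcal/mol. For the reaction energy at ωB97M-V/def2-TZVP the calculation returns -31.0 kcal/mol for the propanoyl member and -31.1 kcal/mol for the nitro member: too close to call, the difference being 0.1 kcal/mol. The difference, the nitro member's reaction energy less the propanoyl member's, is what a formal exchange would cost or give: the nitro member's reaction forwards together with the propanoyl member's backwards. On going from B3LYP-D3(BJ)/def2-SVP to ωB97M-V/def2-TZVP the reaction energy of the propanoyl member shifts by -4.7 kcal/mol, the one of the nitro member by -3.7 kcal/mol; the difference reads -1.1 kcal/mol at B3LYP-D3(BJ)/def2-SVP and -0.1 kcal/mol at ωB97M-V/def2-TZVP and so changes by 1.0 kcal/mol. Within the class (490 counted pairs from 505 reactions), by size, reaction energies shift by 2.9 kcal/mol in the median and differences change by 0.4 kcal/mol; eight in ten differences change by no more than 0.9 kcal/mol; for the 350 pairs that can be ranked at B3LYP-D3(BJ)/def2-SVP, the ranking at ωB97M-V/def2-TZVP is the same in 297, reversed in 3 and too close to call in 50; this pair is part of that count. On a further pair from this class, carry the difference at B3LYP-D3(BJ)/def2-SVP over unchanged; eight times out of ten the difference at ωB97M-V/def2-TZVP lies within 0.9 kcal/mol of that; of the 350 ranked pairs the ranking survives in 297; single reaction energies are shifted at least twice as much, 2.9 kcal/mol against 0.4 kcal/mol in the median; whether either level is right in itself, these counts do not say. The rule, applied to this pair, misses by 1.0 kcal/mol, outside the 0.9 kcal/mol allowed; at B3LYP-D3(BJ)/def2-SVP the lower reaction energy belongs to the nitro member; at ωB97M-V/def2-TZVP the call is too close.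

How often such an estimate holds was counted on some computed cases of the class; for further cases it may hold less often.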